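`CC(=O)OC[C@:1]1(C(F)(F)F)[CH2:8][C:2](=O)[O:6]1>>CC(=O)OC[C:1](C(F)(F)F)=[O:6].O=[C:2]=[CH2:8]`

`COc1cccc([C@:1]2(C(F)(F)F)[CH2:8][C:2](=O)[O:6]2)c1>>COc1cccc([C:1](C(F)(F)F)=[O:6])c1.O=[C:2]=[CH2:8]`

Taken from left to right as drawn, the one reaction is a [2+2] cycloreversion of a beta-lactone to a ketene and a carbonyl compound and so is the other.

One group is changed between the two structures: C1 bears an acetoxymethyl group in the acetoxymethyl member and a 3-methoxyphenyl group in the 3-methoxyphenyl member. On the left-hand side of each reaction stands one molecule, a four-membered lactone. Its ring runs from C1 through C8 and C2 to O6 and back to C1, with C2 as the carbonyl carbon of the lactone and a trifluoromethyl group as the other substituent on C1. On the right-hand side stand two molecules: a ketone that holds C1 and O6, and ketene, which holds C2 and C8. In both members C8-C1 breaks and O6-C2 breaks, and the ring is gone. C1-O6 rises to a double bond, the carbonyl of the ketone, and C8-C2 rises to a double bond, the one in ketene. The changed group sits directly on C1, one of the atoms whose bonds change, on both sides: on a ring atom on the left, on the carbonyl carbon of the ketone on the right. Ketene carries none of it. In the acetoxymethyl member a methylene carbon is the atom bonded to C1, and the ester oxygen is bonded to that methylene carbon. In the 3-methoxyphenyl member a benzene ring carbon is bonded to C1, and the methoxy group stands meta to that ring carbon.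

Structures are not part of the comparison: reactants and products are the gas-phase ones in both media; the reaction energies compared are electronic ones, from the single level B3LYP-D3(BJ)/def2-SVP; reaction energies are ranked with their signs, the more negative being the lower, and not ranked at 1.0 kcal/mol or less apart; both reaction energies are defined alike: the difference between the separate, relaxed molecules of the two sides, with the left-hand side subtracted.

In the gas phase the acetoxymethyl member shows a reaction energy of 36.4 kcal/mol, the 3-methoxyphenyl member one of 30.6 kcal/mol; the two differ by 5.8 kcal/mol, with the 3-methoxyphenyl member the lower.

The reaction energies in a conductor-like polarizable continuum model of toluene are 36.0 kcal/mol (the acetoxymethyl member) and 30.8 kcal/mol (the 3-methoxyphenyl member); the 3-methoxyphenyl member's reaction energy is the lower of the two, by 5.2 kcal/mol.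

The difference, the 3-methoxyphenyl member's reaction energy less the acetoxymethyl member's, is what a formal exchange would cost or give: the 3-methoxyphenyl member's reaction forwards together with the acetoxymethyl member's backwards.

Between the gas phase and the conductor-like model of toluene the shifts in reaction energy are -0.4 kcal/mol for the acetoxymethyl member, +0.2 kcal/mol for the 3-methoxyphenyl member; the difference was -5.8 kcal/mol and becomes -5.2 kcal/mol: a change of 0.6 kcal/mol.

For 170 pairs from 138 reactions of the class, by size, reaction energies shift by 0.2 kcal/mol in the median and differences change by 0.2 kcal/mol; eight in ten differences change by no more than 0.5 kcal/mol; a lower member can be named in the gas phase in 136 pairs: in the conductor-like model of toluene the same member is lower in 135, the other in none, and the call is too close in 1; that count includes this pair.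

Given a further pair from this class, no correction is applied: the difference in the gas phase is taken over in the conductor-like model of toluene, and eight times out of ten that misses by 0.5 kcal/mol or less; of the 136 ranked pairs the ranking survives in 135; single reaction energies are shifted no more than differences in this class: 0.2 kcal/mol against 0.2 kcal/mol in the median; whether the continuum model is right in itself, these counts do not say.

In this pair the difference changes by 0.6 kcal/mol, outside the rule's 0.5 kcal/mol; the 3-methoxyphenyl member stays the lower member, in the gas phase and in the conductor-like model of toluene.

How often such an estimate holds was counted on some computed cases of the class; for further cases it may hold less often.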